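In `N/[CH:2]=[CH:4]\[NH:8]O.[NH:6]=[CH2:5]>>N[CH:2]([CH2:5][NH2:6])/[CH:4]=[N:8]\O`, C2-C5 and N6-H8 have to be made and N8-H8 has to be broken. The steps of one class all share one pattern of changing bonds between the same elements; in this step a carbon-carbon bond forms, a hydrogen-nitrogen bond forms, a hydrogen-nitrogen bond breaks, a carbon-nitrogen single bond becomes a double bond, a carbon-carbon double bond becomes a single bond and a carbon-nitrogen double bond becomes a single bond; the members are steps that start from two molecules, taken from a public data set and computed anew. The sorting looks at the changing bonds and at which of them share an atom, at nothing beyond in the molecules; the members hold up to 10 non-hydrogen atoms. The two-carbon molecule is an alkene: C2 carries an amino group and one hydrogen, C4 carries N8 and one hydrogen, and C2-C4 is drawn double. N8 bears a hydroxy group and H8. The other molecule is methanimine: C5 is a methylene end, N6 carries one hydrogen, and C5-N6 is drawn double. C2-C5 forms between the amino-bearing alkene carbon and the methylene end. H8 passes from N8 to N6. C2-C4 drops to a single bond, C4-N8 rises to a double bond and C5-N6 drops to a single bond. At the saddle point the reacting atoms form a ring of six atoms, running C2, C4, N8, H8, N6, C5. New in the product: C2 is a saturated carbon bearing the amino group, one hydrogen, C4 and the methylene C5; N6 is an amino group with two hydrogens at the end of that methylene; and C4 and N8 make up an oxime end, with no hydrogen left on N8. The geometries come from B3LYP-D3(BJ)/def2-SVP; the barriers, electronic energies in the gas phase, count from the separated molecules. This step's barrier reads 20.5 kcal/mol at M06-2X/def2-TZVP and 22.7 kcal/mol at ωB97M-V/def2-TZVP, a move by +2.2 kcal/mol. Over 34 steps of the class, computed alike, that change has a median of +1.0 kcal/mol; its middle eight tenths run from 0.0 kcal/mol to +1.7 kcal/mol: this step lies over the upper end of that span. An estimate for a next step of the class computed alike: its barrier at M06-2X/def2-TZVP and the class's median on top, 1.0 kcal/mol either way, for the barrier at ωB97M-V/def2-TZVP; eight of ten or more of the counted steps bear that out. With nothing added this step's barriers at M06-2X/def2-TZVP and at ωB97M-V/def2-TZVP lie 2.2 kcal/mol apart; the sum with the median, 21.5 kcal/mol, is 1.2 kcal/mol off, outside the allowance. This step is itself among the 34 steps counted.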